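`[CH2:2]1[CH2:5][CH:4](/[C:6](=C2/C(=O)N(CC2=O)CCCCCC)NC2CCCCC2)[CH2:7][CH2:1][CH2:3]1`

The part that moves is the saturated ring C4-C5-C2-C3-C1-C7 of this molecule: `[CH2:2]1[CH2:5][CH:4](/[C:6](=C2/C(=O)N(CC2=O)CCCCCC)NC2CCCCC2)[CH2:7][CH2:1][CH2:3]1`. C4 carries C6, which bears an amino nitrogen with a cyclohexyl group and is joined by a double bond to a dicarbonyl ring with a hexyl group on its nitrogen. The step is a cyclohexane ring leaving its chair. From the chair the ring passes to a twist-boat. Both geometries and energies are those of OrbMol v2, a neural network potential. The chair is the one in which C6 on C4 is equatorial.

The forecaster began from a plain saturated carbocycle with one substituent and took the ordinary cost of leaving a chair as the baseline, reasoning that the climb would force ring atoms toward a plane, eclipse several bonds and strain the angles. The twist-boat, it judged, kept partial eclipsing and some cross-ring crowding, and would stay clearly above the chair. The substituent looked large, yet an internal hydrogen bond from the hydrogen on nitrogen to a ring carbonyl seemed likely to hold the push-pull enamine rigid throughout the motion. Starting equatorial, C6 avoided axial contacts, although it already suffered some strain against its crowded neighbours. In the twist-boat, the forecaster reasoned, C4 could keep C6 roughly pseudo-equatorial with no severe new clash, while small shifts at C5 and C7 against the amino cyclohexyl and the carbonyl would largely cancel. Attraction between substituent and ring seemed to favour the compact chair only weakly. The forecaster therefore settled on values very near those of the unsubstituted ring, with the twist-boat slightly eased by the relief of crowding.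

What does the ring pay to leave its chair? Barriers start from the first minimum, as gas-phase electronic energy. The step from the chair crosses a 9.7 kcal/mol barrier. One starting conformer underlies the barrier. The forecast of 10.6 kcal/mol for the barrier lay 0.9 kcal/mol too high. At the top the ring's puckering amplitude comes to 0.60 Å; it is 0.58 Å in the chair and 0.79 Å in the twist-boat. The second minimum sits 4.9 kcal/mol above the first. The profile then gives 4.8 kcal/mol for the reverse step. The step stops short of the other chair, which was left out. For the end minus the start the forecast stood at 5.4 kcal/mol, 0.5 kcal/mol too high. The potential imitates ωB97M-V in def2-TZVPD.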